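I start with the drawing: `Br[C:7]([CH:5]=[CH2:9])=[CH2:3].COC(C[CH:4]=[O:1])OC>>COC(C[C@H:4]1[CH2:9][CH:5]=[C:7](Br)[CH2:3][O:1]1)OC`. Bromine sits on C7, an inner carbon of the diene unit. C3 and C9 are the two methylene ends of that unit. C4 is the aldehyde carbon, double-bonded to O1. A methylene joins C4 to the acetal carbon with its two methoxy groups. C9-C4 forms. C3-O1 forms. So a six-membered ring closes, with O1 in it. C4-O1 drops to a single bond. C9-C5 and C7-C3 each drop to a single bond. C5-C7 rises to a double bond. That settles the bonds.

As drawn, from left to right, this step is a hetero-Diels-Alder reaction of a diene with a heterodienophile.

From the structures alone, one would expect a sluggish step. The forecaster reasoned that the carbon-oxygen pi bond of the aldehyde would be a poor partner. It reasoned that the acetal-bearing chain would not lower the lowest unfilled orbital much. The forecaster thought that bromine would withdraw mildly by induction and would not help the pairing. The forecaster assumed that adopting the s-cis conformation would be paid for in the barrier. For the end of the step, the forecaster reasoned that two pi bonds would be traded for two new single bonds. It argued that the carbon-oxygen pi bond given up would be a strong one. The forecaster expected a downhill reaction less steep than an all-carbon case.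

I need a first number now, and I fix the terms for it. The level is ωB97M-V/def2-TZVP//B3LYP-D3(BJ)/def2-SVP in the gas phase, the energies are given in electronic energy and a barrier is counted from the separated molecules, unless something else is named. The calculation gives a 25.7 kcal/mol barrier at ωB97M-V/def2-TZVP//B3LYP-D3(BJ)/def2-SVP in the gas phase, in electronic energy, above the separated molecules. The blind forecast of 26.0 kcal/mol for the barrier in electronic energy above the separated molecules at ωB97M-V/def2-TZVP//B3LYP-D3(BJ)/def2-SVP in the gas phase lies 0.3 kcal/mol over the calculated value and counts as a hit.

Where do I count from? A second zero is the complex that the two partners form. That start gives a 28.5 kcal/mol barrier at ωB97M-V/def2-TZVP//B3LYP-D3(BJ)/def2-SVP in the gas phase, in electronic energy, above the complex of the two partners. Now the gap between the two zeros. Counted from the complex of the two partners the barrier in electronic energy at B3LYP-D3(BJ)/def2-SVP in the gas phase is 4.1 kcal/mol higher than counted from the separated molecules. Keep basis-set superposition in mind: with a double-zeta basis, partners that sit close use each other's basis functions, so the complex and the saddle point both come out a few kcal/mol too low relative to the separated molecules.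

Next I hold the geometries fixed and swap the method. With the saddle point and the minima on both sides kept as optimised at B3LYP-D3(BJ)/def2-SVP, the barrier in electronic energy above the separated molecules in the gas phase comes to 20.5 kcal/mol at B3LYP-D3(BJ)/def2-SVP, 18.9 kcal/mol at B3LYP-D3(BJ)/6-31G(d), 20.7 kcal/mol at PBE0-D3(BJ)/def2-TZVP, 23.7 kcal/mol at ωB97X-D/def2-SVP and 25.7 kcal/mol at ωB97M-V/def2-TZVP. I take the shifts one at a time. With B3LYP-D3(BJ)/def2-SVP as the reference, B3LYP-D3(BJ)/6-31G(d)//B3LYP-D3(BJ)/def2-SVP gives a barrier, counted from the separated molecules, that is 1.6 kcal/mol lower, in electronic energy in the gas phase. Next, with B3LYP-D3(BJ)/def2-SVP as the reference, ωB97X-D/def2-SVP//B3LYP-D3(BJ)/def2-SVP gives a barrier, counted from the separated molecules, that is 3.2 kcal/mol higher, in electronic energy in the gas phase. Then, with B3LYP-D3(BJ)/def2-SVP as the reference, PBE0-D3(BJ)/def2-TZVP//B3LYP-D3(BJ)/def2-SVP moves the barrier, counted from the separated molecules, by no more than 0.2 kcal/mol, in electronic energy in the gas phase: the two values count as about the same.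

I add the continuum media last, one at a time. Going from the gas phase to a conductor-like polarizable continuum model of acetonitrile at B3LYP-D3(BJ)/def2-SVP, in electronic energy, raises the barrier, counted from the separated molecules, by 1.1 kcal/mol. Next, going from the gas phase to the SMD (solvation model based on density) continuum model of acetonitrile at B3LYP-D3(BJ)/def2-SVP, in electronic energy, moves the barrier, counted from the separated molecules, by 0.4 kcal/mol: the two values count as about the same. Then, going from the gas phase to a conductor-like polarizable continuum model of toluene at B3LYP-D3(BJ)/def2-SVP, in electronic energy, moves the barrier, counted from the separated molecules, by 0.6 kcal/mol: the two values count as about the same. Finally, going from the gas phase to the SMD (solvation model based on density) continuum model of toluene at B3LYP-D3(BJ)/def2-SVP, in electronic energy, moves the barrier, counted from the separated molecules, by 0.1 kcal/mol: the two values count as about the same.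

Where does the step lead? The calculation finds a reaction energy of -29.2 kcal/mol at ωB97M-V/def2-TZVP//B3LYP-D3(BJ)/def2-SVP in the gas phase, in electronic energy, between the separate, relaxed molecules of the two sides. On that balance, the blind forecast of -22.0 kcal/mol for the reaction energy in electronic energy between the separate, relaxed molecules of the two sides at ωB97M-V/def2-TZVP//B3LYP-D3(BJ)/def2-SVP in the gas phase lies 7.2 kcal/mol over the calculated value. The path shows a reaction energy of -25.7 kcal/mol at ωB97M-V/def2-TZVP//B3LYP-D3(BJ)/def2-SVP in the gas phase, in electronic energy, between the minima at the two ends of the path. I also see a reaction energy of -24.2 kcal/mol at B3LYP-D3(BJ)/def2-SVP in the gas phase, in electronic energy, between the minima at the two ends of the path.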